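A ring of five atoms at the transition state holds every bond that changes in `CC(C)/[CH:8]=[S+:9]/[O-:6].COC(OC)[C:1]#[CH:7]>>COC(OC)[C:1]1=[CH:7][C@H:8](C(C)C)[S:9][O:6]1`. Which atoms are they? C8, S9 and O6 come from `CC(C)/C=[S+]/[O-]`, while C1 and C7 come from `C#CC(OC)OC`.

What does the three-atom chain bring? C8 carries one hydrogen and an isopropyl group and is joined to S9 by a double bond. S9 bears a formal positive charge and is joined by a single bond to O6, which bears a formal negative charge. The two ends of the chain are C8 and O6, and S9 stands between them.

What does the other reactant bring? C1 and C7 share a triple bond at the end of a short carbon chain. C7 carries the terminal hydrogen. C1 carries a carbon that bears two methoxy groups and one hydrogen.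

Which end meets which? The product `COC(OC)[C:1]1=[CH:7][C@H:8](C(C)C)[S:9][O:6]1` answers this from its connections. C8 is bonded to C7, and O6 is bonded to C1. The carbon with the isopropyl group therefore meets the terminal carbon, and the oxygen meets the carbon with the dimethoxymethyl group.

What becomes of the old bonds? Two new bonds form, C8-C7 and O6-C1. C8-S9 drops to a single bond, and C7-C1 drops to a double bond. S9-O6 is drawn as a single bond on both sides. The product is a five-membered ring with one carbon-carbon double bond, and it bears no formal charges. C8 is now a stereocentre, with its hydrogen and isopropyl group.

How high is the barrier to this ring closure?

Energies are electronic, at B3LYP-D3(BJ)/def2-SVP; the barrier is counted from the complex of the two partners; each number in a solvent rests on single points at the gas-phase geometries and is set against the gas phase; 0.5 kcal/mol or less counts as about the same. The calculation gives a barrier of 18.7 kcal/mol in the gas phase for this step.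

In the conductor-like model acetonitrile lowers the barrier by 0.2 kcal/mol and toluene leaves it unchanged to the tenth of a kcal/mol: both count as about the same as in the gas phase. In SMD acetonitrile lowers the barrier by 0.7 kcal/mol and toluene lowers it by 0.5 kcal/mol: the second counts as about the same as in the gas phase. The conductor-like model and SMD lie within 0.5 kcal/mol of each other in the barrier, for each solvent.

The charges are IAO charges. The labelled atoms are C1 and C7 of the triple bond and C8, S9 and O6 of the three-atom chain as drawn: at them C8-C7 and O6-C1 form, C8-S9 drops to a single bond and C7-C1 drops to a double bond. The labelled atoms bear 0.34 e less charge, whatever its sign, at the transition state than at the reactant end of the path. Take 100 steps computed alike whose labelled atoms bear over 0.10 e less charge, signs aside, at the transition state: acetonitrile in the conductor-like model lowers the barrier in 31 of them, leaves it about the same in 35 and raises it in 34; this step is among the 35 with about the same barrier; in SMD acetonitrile lowers this step's barrier.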